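`COC(=O)C[C:4]1([Br:6])[N:7]=[N:2]1>>COC(=O)C[C:4][Br:6].[N:7]#[N:2]`

`CC(C)(C)C[C:4]1([Br:6])[N:7]=[N:2]1>>CC(C)(C)C[C:4][Br:6].[N:7]#[N:2]`

The pair shown is made of two reactions of a single class: from left to right as drawn, a loss of dinitrogen from a diazirine to a carbene each time.

Both left-hand sides hold a three-membered diazirine ring whose ring carbon carries a bromine atom and a methylene carbon. In each reaction the ring is made of C4, N7 and N2, and Br6 stands on C4. Each right-hand side holds two separate molecules: dinitrogen, made of N7 and N2, and a carbene centred on C4, bound to Br6 and the methylene carbon. The bonds C4-N7 and C4-N2 break, and the ring is gone. N7-N2, drawn double on the left-hand side, is drawn triple on the right-hand side. The one group changed is the substituent on the methylene carbon: a methoxycarbonyl group in the methoxycarbonyl member, a tert-butyl group in the tert-butyl member. On both sides of each reaction, that methylene carbon separates the group from C4.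

Two reaction energies within 1.0 kcal/mol of each other are too close to call; otherwise the more negative one is named as the lower; both reaction energies are defined alike: the difference between the separate, relaxed molecules of the two sides, with the left-hand side subtracted; only the level changes; the reaction energies stay electronic and in the gas phase; the four numbers rest on the structures optimised at B3LYP-D3(BJ)/def2-SVP.

For the reaction energy at B3LYP-D3(BJ)/def2-SVP the calculation returns 15.3 kcal/mol for the methoxycarbonyl member and 13.5 kcal/mol for the tert-butyl member, so that the tert-butyl member lies 1.8 kcal/mol lower.

The methoxycarbonyl member's reaction energy at B3LYP-D3(BJ)/def2-TZVP amounts to 7.1 kcal/mol, the tert-butyl member's to 5.5 kcal/mol; the tert-butyl member's reaction energy is the lower of the two, by 1.6 kcal/mol.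

The tert-butyl member's reaction energy less the methoxycarbonyl member's equals the energy of an exchange on paper, in which the tert-butyl member's reaction runs forwards and the methoxycarbonyl member's backwards.

The step from B3LYP-D3(BJ)/def2-SVP to B3LYP-D3(BJ)/def2-TZVP changes the reaction energy of the methoxycarbonyl member by -8.2 kcal/mol and that of the tert-butyl member by -8.0 kcal/mol; with its sign, the difference is -1.8 kcal/mol before and -1.6 kcal/mol after the change, 0.2 kcal/mol apart.

From 78 reactions of this class 102 pairs were formed and counted: signs aside, the median is 7.7 kcal/mol for a reaction energy's shift and 0.4 kcal/mol for a difference's change, and 0.8 kcal/mol bounds the change in eight pairs out of ten; 64 pairs can be ranked at B3LYP-D3(BJ)/def2-SVP, and at B3LYP-D3(BJ)/def2-TZVP the ranking is unchanged in 55, reversed in none and lost, as too close, in 9; that count includes this pair.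

In the case of one more pair from this class, the difference at B3LYP-D3(BJ)/def2-TZVP can be put equal to the one at B3LYP-D3(BJ)/def2-SVP, a rule that is off by 0.8 kcal/mol or less eight times out of ten; the ranking is kept in 55 of 64 ranked pairs; single reaction energies are shifted at least twice as much, 7.7 kcal/mol against 0.4 kcal/mol in the median; the 0.8 kcal/mol reflects how the differences scatter, not how accurate either level is.

In this pair the difference changes by 0.2 kcal/mol, within the rule's 0.8 kcal/mol; at B3LYP-D3(BJ)/def2-SVP as at B3LYP-D3(BJ)/def2-TZVP, the lower reaction energy belongs to the tert-butyl member.

How often such an estimate holds was counted on some computed cases of the class; for further cases it may hold less often.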